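I start with what is drawn. The diene is `C/C=C/C=C/Cl`. Its labelled form is `C/[CH:5]=[CH:9]/[CH:7]=[CH:1]/Cl`. C5 carries a methyl group. C1 carries the chlorine. C9 and C7 are the two inner carbons. The other molecule is `C=CC(=O)OC`, with labels `COC(=O)[CH:2]=[CH2:8]`. C2 bears the methyl ester group. C8 is a plain methylene end.

Now the bonds. C5-C2 forms. C1-C8 forms. Each end of the diene is joined to one carbon of the alkene, so a ring closes. C5-C9 drops to a single bond. C7-C1 drops to a single bond. C2-C8 drops to a single bond. C9-C7 rises to a double bond. The product is `COC(=O)[C@H:2]1[CH2:8][C@H:1](Cl)[CH:7]=[CH:9][C@@H:5]1C`, a cyclohexene. In it the methyl carbon C5 stands next to the ester carbon C2, and the chlorine carbon C1 stands next to C8.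

At the saddle point the reacting atoms form a ring of six. Its shape is exo, with the diene s-cis. The saddle point and the minima on both sides were optimised at B3LYP-D3(BJ)/def2-SVP. The other two levels are single points on those structures.

What is open? How high is the barrier? How much does the number depend on the level that is named with it?

I need a convention before any energy: unless something else is named, an energy here is an electronic energy at B3LYP-D3(BJ)/def2-SVP in the gas phase, and a barrier is counted from the separated molecules.

Shifts come before barriers. I keep the functional and swap the basis set: in electronic energy in the gas phase, the change from B3LYP-D3(BJ)/def2-SVP to B3LYP-D3(BJ)/6-31G(d)//B3LYP-D3(BJ)/def2-SVP moves the barrier, counted from the separated molecules, by 0.1 kcal/mol, which counts as about the same.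

Next I keep the basis set of the geometry's own level and swap the functional: in electronic energy in the gas phase, the change from B3LYP-D3(BJ)/def2-SVP to ωB97X-D/def2-SVP//B3LYP-D3(BJ)/def2-SVP raises the barrier, counted from the separated molecules, by 4.5 kcal/mol.

Now the barriers themselves, in the same order of levels: keeping the structures of the saddle point and of the minima on both sides as B3LYP-D3(BJ)/def2-SVP gave them, the barrier in electronic energy above the separated molecules in the gas phase is 9.3 kcal/mol at B3LYP-D3(BJ)/def2-SVP, 9.2 kcal/mol at B3LYP-D3(BJ)/6-31G(d) and 13.8 kcal/mol at ωB97X-D/def2-SVP.

The reaction energies get a paragraph of their own. How much energy lies between the two sides? The geometry's own level yields a reaction energy of -45.7 kcal/mol in electronic energy between the separate, relaxed molecules of the two sides at B3LYP-D3(BJ)/def2-SVP in the gas phase. With the other basis set I find a reaction energy of -45.7 kcal/mol in electronic energy between the separate, relaxed molecules of the two sides at B3LYP-D3(BJ)/6-31G(d)//B3LYP-D3(BJ)/def2-SVP in the gas phase. The third level returns a reaction energy of -52.7 kcal/mol in electronic energy between the separate, relaxed molecules of the two sides at ωB97X-D/def2-SVP//B3LYP-D3(BJ)/def2-SVP in the gas phase. Outside that comparison, ωB97M-V/def2-TZVP, which benchmarks usually find more accurate, gives this step a barrier of 16.5 kcal/mol and a reaction energy of -47.1 kcal/mol on the same geometries.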